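`O=[C:1]=[CH:6]Cl.FC(F)(F)[CH:4]=[O:8]>>O=[C:1]1[C@H:6](Cl)[C@@H:4](C(F)(F)F)[O:8]1`

`O=[C:1]=[CH:6]Cl.CC(C)[CH:4]=[O:8]>>CC(C)[C@@H:4]1[C@@H:6](Cl)[C:1](=O)[O:8]1`

Taken from left to right as drawn, the one reaction is a [2+2] cycloaddition of a ketene with a carbonyl compound to a beta-lactone and so is the other.

The single change between the two structures is the group on C4: a trifluoromethyl group in the trifluoromethyl member, an isopropyl group in the isopropyl member. In the trifluoromethyl member, the carbon attached to C4 carries three fluorines; in the isopropyl member, it carries two methyl groups and a hydrogen. The left-hand side of each reaction holds two separate molecules. One is the ketene, in which C1 is doubly bonded to C6 and to its oxygen, and C6 bears a chlorine. The other is an aldehyde, in which C4 is doubly bonded to O8 and bears a hydrogen and the varied group. The right-hand side of each reaction holds one molecule, a beta-lactone, drawn as a four-membered ring of three carbons and one oxygen. In both members, the right-hand side has two new bonds, C6-C4 and C1-O8. C6-C1 drops to a single bond, and C4-O8 drops to a single bond. The varied group stands directly on C4 on both sides: on the aldehyde carbon at the left, on a ring carbon at the right, and C4 is itself an atom whose bonds change.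

A difference of 1.0 kcal/mol or less is too close to call; above that, the lower reaction energy is the more negative or less positive one; the same structures, those optimised in the gas phase, are used in both media; only the medium changes; the reaction energies stay electronic and at B3LYP-D3(BJ)/def2-SVP; one definition serves both members: right-hand side less left-hand side, taken between the separate, relaxed molecules of the two sides.

In the gas phase the trifluoromethyl member shows a reaction energy of -42.2 kcal/mol, the isopropyl member one of -38.1 kcal/mol; the two differ by 4.1 kcal/mol, with the trifluoromethyl member the lower.

The reaction energies in a conductor-like polarizable continuum model of acetonitrile are -42.6 kcal/mol (the trifluoromethyl member) and -38.6 kcal/mol (the isopropyl member): the trifluoromethyl member is lower in reaction energy by 4.0 kcal/mol.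

On paper, the isopropyl member's reaction forwards and the trifluoromethyl member's backwards add up to an exchange, whose energy is the isopropyl member's reaction energy less the trifluoromethyl member's.

The trifluoromethyl member's reaction energy shifts by -0.4 kcal/mol between the gas phase and the conductor-like model of acetonitrile; the isopropyl member's shifts by -0.5 kcal/mol; the difference between the two changes by 0.1 kcal/mol, from +4.1 kcal/mol to +4.0 kcal/mol.

The count for this class covers 461 pairs built from 357 reactions: by size, reaction energies shift by 0.5 kcal/mol in the median and differences change by 0.3 kcal/mol; eight in ten differences change by no more than 0.8 kcal/mol; a lower member is named in the gas phase in 393 pairs; in the conductor-like model of acetonitrile that member stays lower in 383, gives way in none, and the call is too close in 10; that count includes this pair.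

For a pair of the class that was not counted, carry the difference in the gas phase over unchanged; eight times out of ten the difference in the conductor-like model of acetonitrile lies within 0.8 kcal/mol of that; of the 393 ranked pairs the ranking survives in 383; for a single reaction energy the median shift is 0.5 kcal/mol, above the difference's 0.3 kcal/mol yet under two times that; the counts compare one setting with the other and give no verdict on the continuum model.

The rule, applied to this pair, misses by 0.1 kcal/mol, within the 0.8 kcal/mol allowed; and the trifluoromethyl member keeps the lower reaction energy from the gas phase to the conductor-like model of acetonitrile.

How often such an estimate holds was counted on some computed cases of the class; for further cases it may hold less often.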